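The forecaster thought of two hydrogens of opposite character: one leaving boron as a hydride, the other leaving nitrogen as a proton. Let us put the two molecules on the board and look at them with that thought in mind. The step drawn here, read from left to right, is a transfer of two hydrogens from an amine borane to a carbonyl group. Partner A is `[BH3-:7][NH3+:3]`, which bears H3, B7, N3 and H7, and partner B is `COC(C[CH:8]=[O:9])OC`, which bears C8 and O9.

In partner A, B7 and N3 are bonded to each other, and each carries three hydrogens: H7 is one of those on boron, H3 one of those on nitrogen. As drawn, boron bears the negative formal charge and nitrogen the positive one. In partner B, C8 is the aldehyde carbon, double-bonded to O9, and a methylene joins it to a carbon that bears two methoxy groups. H7-C8 and H3-O9 form. B7-H7 and H3-N3 break. C8-O9 drops to a single bond. Those are the atoms we keep our eyes on.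

The forecaster reasoned that an aliphatic aldehyde would be a good acceptor of hydride. It expected the price to lie on the boron side: a fairly strong boron-hydrogen bond would have to be partly broken, while the incipient carbon-hydrogen bond would only partly stabilise the hydride. The forecaster guessed a barrier from that balance. The forecaster expected the two transfers to be unequally advanced. It reasoned that the transfer of hydride from boron would be the electronically demanding part, and that B7-H7 should be substantially stretched. It thought that the proton would lag and stay mostly on nitrogen, so H3-N3 should be only slightly elongated. The forecaster guessed a length for each of these two bonds. It pictured the hydride partway across and the proton still early. It concluded from that picture that the transition state should be central.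

That is as much as the structures offered. Let us now take the questions one at a time: the height of the climb, then the lengths, then the electrons.

How high is the climb? What follows is electronic energy at ωB97M-V/def2-TZVP on geometries from B3LYP-D3(BJ)/def2-SVP in the gas phase wherever nothing else is named, with each barrier counted from the complex of the two partners. The calculation gives a barrier of 14.9 kcal/mol in electronic energy above the complex of the two partners at ωB97M-V/def2-TZVP//B3LYP-D3(BJ)/def2-SVP in the gas phase. The blind forecast of 22.0 kcal/mol for the barrier in electronic energy above the complex of the two partners at ωB97M-V/def2-TZVP//B3LYP-D3(BJ)/def2-SVP in the gas phase came out 7.1 kcal/mol too high. For the step as a whole, the computed result is a -18.9 kcal/mol reaction energy in electronic energy between the minima at the two ends of the path at ωB97M-V/def2-TZVP//B3LYP-D3(BJ)/def2-SVP in the gas phase.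

What does the climb ask of each molecule? The electronic distortion energy of partner A at B3LYP-D3(BJ)/def2-SVP in the gas phase, 21.4 kcal/mol, is larger than that of partner B, 17.4 kcal/mol. Against that distortion stands an electronic interaction energy of -44.4 kcal/mol between the two distorted partners at the transition state at B3LYP-D3(BJ)/def2-SVP in the gas phase.

Where do the frontier orbitals of the two partners lie? We mark the HOMO of partner A at -7.4 eV at B3LYP-D3(BJ)/def2-SVP and the LUMO of partner A at 0.1 eV at B3LYP-D3(BJ)/def2-SVP on the board. Beside them go the HOMO of partner B at -7.1 eV at B3LYP-D3(BJ)/def2-SVP and the LUMO of partner B at -0.8 eV at B3LYP-D3(BJ)/def2-SVP. Pairing them across, the gap from the HOMO of partner A to the LUMO of partner B at B3LYP-D3(BJ)/def2-SVP, 6.6 eV, is smaller than the gap from the HOMO of partner B to the LUMO of partner A at B3LYP-D3(BJ)/def2-SVP, 7.2 eV.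

Now the lengths, starting on the nitrogen. The path opens with H3-N3 measuring 1.02 Å at the reactant end of the path, and the optimised saddle point has H3-N3 measuring 1.15 Å at the transition state. The forecast of 1.15 Å for H3-N3 came out exactly right, which counts as a hit. On the boron we have B7-H7 measuring 1.23 Å at the reactant end of the path and then B7-H7 measuring 1.39 Å at the transition state. The forecast of 1.40 Å for B7-H7 came out 0.01 Å too long, which counts as a hit. The two new bonds at the saddle point show H3-O9 measuring 1.37 Å and H7-C8 measuring 1.36 Å. Their destinations are H3-O9 measuring 0.97 Å at the product end of the path and H7-C8 measuring 1.11 Å.

A note for what comes next: the bond orders are of Wiberg's kind, in the IAO basis and the charges are IAO charges, at B3LYP-D3(BJ)/def2-SVP. Charge moves between the molecules: partner A has given up 0.28 e of charge at the transition state, and partner B has taken up 0.28 e of charge at the transition state. At the carbonyl oxygen we set O9 with a charge of -0.41 e at the reactant end of the path beside O9 with a charge of -0.56 e at the transition state. For the carbon we compare C8 with a charge of 0.29 e at the reactant end of the path with C8 with a charge of 0.17 e at the transition state. On the boron, B7 with a charge of -0.34 e at the reactant end of the path gives way to B7 with a charge of -0.14 e at the transition state. The travelling H7 shows H7 with a charge of -0.06 e at the reactant end of the path and then H7 with a charge of 0.04 e at the transition state.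

Next, the bonds as the electrons see them. On the departing side, the bond order of H3-N3 at the transition state, 0.60, is larger than that of B7-H7, 0.48. On the receiving side, the bond order of H3-O9 at the transition state, 0.29, is smaller than that of H7-C8, 0.46. Between the heavy atoms we find a bond order of 1.35 for C8-O9 at the transition state and a bond order of 0.93 for B7-N3.

How far has each bond come? For H7, B7-H7 has covered 50% of the way to its product bond order, and H7-C8 has covered 48% of the way to its product bond order. At the transition state, B7-H7 and H7-C8 are about equally far along. For H3, H3-N3 has covered 34% of the way to its product bond order at the transition state, and H3-O9 has covered 34% of the way to its product bond order. At the transition state, H3-O9 and H3-N3 are about equally far along. Across the two hydrogens, at the transition state, H3-N3 is less advanced than B7-H7. The four forming and breaking bonds have made 41% of their change in bond order on average at the transition state. The blind forecast that the transition state would be central holds: this is a central transition state.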